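How far does the barrier for pushing dinitrogen out of a three-membered ring move when a group out on the side chain is swapped, formyl for trifluoromethoxy?

Notes to self, structures before anything else. The formyl member: `O=CC[C@:1]1([Cl:5])[N:3]=[N:2]1>>O=CC[C:1][Cl:5].[N:3]#[N:2]`. The trifluoromethoxy member: `FC(F)(F)OC[C@@:1]1([Cl:5])[N:3]=[N:2]1>>FC(F)(F)OC[C:1][Cl:5].[N:3]#[N:2]`.

Reading the drawings: the ring atoms are C1, N2 and N3, with a double bond between the two nitrogens. C1 also carries Cl5 and a methylene carbon. In the same step C1-N3 and C1-N2 break. N3-N2 ends as the triple bond of dinitrogen, and C1 stays behind with its chlorine and its side chain.

Where is the change? The swapped group hangs on that methylene carbon. It is further off: it stands not on an atom that loses a bond but on a neighbour of one. Everything else in the two reactants is identical.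

Open questions, then. Does a change out there reach the barrier at all? Does it reach the two breaking bonds at the saddle point? Does it reach the place where the step ends?

Energies need their convention written down once: energies are given in electronic energy at ωB97M-V/def2-TZVP//B3LYP-D3(BJ)/def2-SVP in the gas phase, unless something else is named, and a barrier is counted from the reactant at its lowest located minimum. Now the barrier. In the calculation, from the trifluoromethoxy member to the formyl member the barrier in electronic energy above the reactant at its lowest located minimum at ωB97M-V/def2-TZVP//B3LYP-D3(BJ)/def2-SVP in the gas phase goes up by 2.6 kcal/mol, from 31.4 kcal/mol to 34.0 kcal/mol.

On to the saddle points, one member at a time. Both breaking bonds start at C1, the carbon that carries the side chain, so these two distances are what to look at. In the optimised structure of the trifluoromethoxy member, C1-N3 at the transition state of the trifluoromethoxy member, 2.06 Å, is longer than C1-N2, 1.76 Å. Now the formyl member: C1-N3 at the transition state of the formyl member, 2.07 Å, is longer than C1-N2, 1.75 Å.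

How much of the bond change has happened at that point, and how evenly is it shared between the two bonds? The convention for that: bond orders are Wiberg bond orders in the IAO basis, at B3LYP-D3(BJ)/def2-SVP. Setting the two members side by side, the two members are about the same in the C1-N3 distance, the C1-N2 distance, the mean share of their change in bond order that the two breaking bonds have made and the synchronicity, all at the transition state. As for the position on the path, the transition state is central in both members.

Next, the end of the step: the carbon fragment and dinitrogen as separate molecules. Here the computed comparison is this: the reaction energy in electronic energy between the separate, relaxed molecules of the two sides at ωB97M-V/def2-TZVP//B3LYP-D3(BJ)/def2-SVP in the gas phase for the trifluoromethoxy member, 5.5 kcal/mol, is lower than that for the formyl member, 8.9 kcal/mol.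

One more look at the barriers, this time at the level used for the geometries: the barrier in electronic energy above the reactant at its lowest located minimum at B3LYP-D3(BJ)/def2-SVP in the gas phase for the trifluoromethoxy member, 31.8 kcal/mol, is lower than that for the formyl member, 32.9 kcal/mol.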